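Notes on one cycloaddition step, kept for later. The forecaster saw only the structures, the bonds that change, the level, the medium and the question asked. No number of the calculation was in front of it.

Partner A is `Cl[C:6]#[N+:7][N-:5]c1ccccc1`, which bears N5, C6 and N7, and partner B is `[CH2:8]=[CH:1]C(=O)C(F)(F)F`, which bears C1 and C8. In partner A, C6 carries the chlorine and is triple-bonded to N7. N5 carries the phenyl group and the formal negative charge, and the formal positive charge stands on N7. In partner B, C1 and C8 are the two alkene carbons. C8 is the terminal methylene end, and C1 carries the carbonyl group, whose other side holds the trifluoromethyl group. Two bonds form, C6-C1 and N5-C8. They join the partners into a ring of five atoms: C1, C6, N7, N5 and C8. C1-C8 drops to a single bond, and C6-N7 drops to a double bond.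

The forecaster judged partner A an electron-rich dipole and partner B an electron-poor alkene, thanks to the trifluoromethyl ketone. The forecaster reasoned that donation from the dipole into the empty orbital of partner B should lead the interaction. The forecaster thought the chlorine on C6 would weaken the donor slightly and that the trifluoromethyl ketone would more than make up for it. The forecaster concluded that such a pairing should react with ease from the complex.

The two new bonds were not expected to form evenly. The forecaster argued that the largest empty lobe of partner B should lie on C8 and that N5 should be strongly nucleophilic. The forecaster expected C6-C1 to lag, with C1 the less willing acceptor. N5-C8 should therefore be clearly the shorter of the two distances at the transition state. C6-C1 should still be long there. Last, the forecaster reasoned that ease of reaction and a large release of energy on closing the ring should give an early transition state.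

Energies next: unless something else is named, an energy here is an electronic energy at ωB97M-V/def2-TZVP on geometries from B3LYP-D3(BJ)/def2-SVP in the gas phase, and a barrier is counted from the complex of the two partners. One reference point is a -5.9 kcal/mol barrier in electronic energy above the separated molecules at B3LYP-D3(BJ)/def2-SVP in the gas phase. The climb from the complex comes out as a 3.9 kcal/mol barrier in electronic energy above the complex of the two partners at ωB97M-V/def2-TZVP//B3LYP-D3(BJ)/def2-SVP in the gas phase. The blind forecast of 9.0 kcal/mol for the barrier in electronic energy above the complex of the two partners at ωB97M-V/def2-TZVP//B3LYP-D3(BJ)/def2-SVP in the gas phase came out 5.1 kcal/mol too high. Over the whole step the calculation has a -65.4 kcal/mol reaction energy in electronic energy between the minima at the two ends of the path at ωB97M-V/def2-TZVP//B3LYP-D3(BJ)/def2-SVP in the gas phase.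

On the cost of deforming the partners, the electronic distortion energy of partner B at B3LYP-D3(BJ)/def2-SVP in the gas phase, 2.1 kcal/mol, is smaller than that of partner A, 7.1 kcal/mol. The other side of the ledger is an electronic interaction energy of -15.2 kcal/mol between the two distorted partners at the transition state at B3LYP-D3(BJ)/def2-SVP in the gas phase. On the orbitals, the gap from the HOMO of partner B to the LUMO of partner A at B3LYP-D3(BJ)/def2-SVP, 5.5 eV, is larger than the gap from the HOMO of partner A to the LUMO of partner B at B3LYP-D3(BJ)/def2-SVP, 3.5 eV.

Now the geometry of the saddle point, on the path with the carbonyl group of partner B s-trans to the C1-C8 double bond, where the reacting atoms form a ring of five atoms. The optimised structure has C6-C1 at 2.43 Å at the transition state. For that distance, the forecast of 2.45 Å for C6-C1 came out 0.02 Å too long, which counts as a hit. Across the ring the same structure has N5-C8 at 2.37 Å. The forecast of 2.15 Å for N5-C8 came out 0.22 Å too short. The finished ring holds C6-C1 at 1.53 Å at the product end of the path and N5-C8 at 1.47 Å.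

How far have the bonds come at the saddle point? A note on terms: charges are IAO charges and bond orders are Wiberg bond orders in the IAO basis, at B3LYP-D3(BJ)/def2-SVP. The bond order of C6-C1 at the transition state, 0.16, and that of N5-C8, 0.21, are about the same. The three other bonds of the forming ring stand at a C6-N7 bond order of 2.01 at the transition state, a C1-C8 bond order of 1.65 and an N7-N5 bond order of 1.43. Across the gap between the partners, partner A has given up 0.10 e of charge at the transition state, and partner B has taken up 0.10 e of charge at the transition state. Along the path the bonds change in one stage, and along the path N5-C8 and C6-C1 change together. In numbers, C6-C1 has made 15% of its change in bond order at the transition state, and N5-C8 has made 18% of its change in bond order. On average the two forming bonds stand at 17% of their change in bond order. On the look of the saddle point, the blind forecast that the transition state would be early holds: the saddle point is early.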